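`O=[C:8]1[CH2:5][C@@:7](c2ccccc2)(c2ccc(Cl)cc2)[O:6]1`

What exactly changes in this step, and between which atoms?

Begin with the groups at the reacting atoms: C7 bears a phenyl group and a para-chlorophenyl group, C5 is a methylene carbon, O6 is the ring oxygen and C8 is a carbonyl carbon, and the step as drawn is `O=[C:8]1[CH2:5][C@@:7](c2ccccc2)(c2ccc(Cl)cc2)[O:6]1>>O=[C:8]=[O:6].Clc1ccc([C:7](c2ccccc2)=[CH2:5])cc1`.

The step drawn here, read from left to right, is a loss of carbon dioxide from a beta-lactone ([2+2] cycloreversion to an alkene).

The left side is a single molecule, `O=C1C[C@@](c2ccccc2)(c2ccc(Cl)cc2)O1`, built around a four-membered ring that holds one oxygen atom and a carbonyl group. The right side has two molecules. One is carbon dioxide, `O=C=O`, and the other is an alkene, `C=C(c1ccccc1)c1ccc(Cl)cc1`, with both aryl groups on the same alkene carbon.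

Two bonds break: C5-C8, between the methylene carbon and the carbonyl carbon, and C7-O6, between the diaryl carbon and the ring oxygen. No new bond joins two atoms that were apart on the left. C5-C7 rises to a double bond, and that is the double bond of the alkene. O6-C8 rises to a double bond as well, and C8, which already carries the carbonyl oxygen, ends as the carbon of carbon dioxide with a double bond to each oxygen. The ring's atoms divide in pairs: C5 and C7 end in the alkene, C8 and O6 in carbon dioxide. C7 is a stereocentre on the left; in the alkene it carries no stereo mark.

Everything here is at B3LYP-D3(BJ)/def2-SVP in the gas phase, the geometries and harmonic frequencies too; the class is one in which one molecule becomes two; the two reaction energies told here are taken between the separate, relaxed molecules of the two sides, as the product side's energy less the reactant side's; 298.15 K, every species an ideal gas at 1 atm. This step's reaction energy is -12.1 kcal/mol in electronic energy and -25.0 kcal/mol in free energy: a correction of -12.9 kcal/mol. By itself the entropy term is -11.4 kcal/mol: each of the two products has translation and rotation of its own, where the one reactant had a single share; beside the entropy term stands -1.5 kcal/mol of zero-point energy and thermal enthalpy. Across all classes, over 8,144 computed steps in which one molecule becomes two (none larger than 24 non-hydrogen atoms), around a median of -15.1 kcal/mol, four in five of the corrections lie from -17.1 kcal/mol to -13.3 kcal/mol; for a step whose class is not counted, that gives: electronic reaction energy less 15.1 kcal/mol, margin 2.0 kcal/mol. That margin comes from the steps counted, most of which lose a small molecule, and does not hold for every class: many steps that split a molecule take off about 18 kcal/mol. For the 172 steps counted in this class alone the correction has a median of -13.4 kcal/mol and spans -14.3 kcal/mol to -13.1 kcal/mol in four cases of five; this step lies over that range. On a further step of the class the estimate of the reaction energy in free energy is its electronic reaction energy less 13.4 kcal/mol, give or take 0.9 kcal/mol (how far that range reaches from its median); it is the correction's spread that the margin measures: how accurate the reaction energy is at this level is another matter. On this step, by the count of molecules alone, -12.1 kcal/mol less 15.1 kcal/mol gives -27.2 kcal/mol, 2.2 kcal/mol from the computed -25.0 kcal/mol: outside the count's margin of 2.0 kcal/mol. By the class's median, -12.1 kcal/mol less 13.4 kcal/mol, the estimate for this step is -25.5 kcal/mol: a gap of 0.5 kcal/mol to the computed -25.0 kcal/mol, inside the class's margin of 0.9 kcal/mol; on this step the class's rule is the closer of the two; a step beyond the end of the class's range that lies nearer the median can still lie inside the class's margin, which is that range's longer side.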